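`F/[CH:3]=[CH:4]/[CH:9]=[CH2:2].CC(=O)[C:8](C)=[CH2:5]`

What happens to the barrier of this ring closure when the group on C3 of the diene is changed, and what else changes with it?

Let us start at that one position. C3 is an end carbon of the diene, and four groups are tried on it: fluoro in `C=C/C=C/F`, nitro in `C=C/C=C/[N+](=O)[O-]`, chloro in `C=C/C=C/Cl` and bromo in `C=C/C=C/Br`. The other molecule in all four members is `[CH2:5]=[C:8](C)C(C)=O`, whose double bond joins the methylene carbon C5 to C8, and C8 also carries a methyl group and an acetyl group.

Now see what all four share, using the fluoro member as the model: `F/[CH:3]=[CH:4]/[CH:9]=[CH2:2].CC(=O)[C:8](C)=[CH2:5]>>CC(=O)[C@@:8]1(C)[C@H:3](F)[CH:4]=[CH:9][CH2:2][CH2:5]1`. Two bonds form, C2-C5 and C3-C8. The four atoms of the diene and the two atoms of the partner's double bond make a ring of six atoms at the transition state, in every member. Around that ring, C2-C9 drops to a single bond, C4-C3 drops to a single bond, C5-C8 drops to a single bond, and C9-C4 rises to a double bond. The product is a six-membered ring with one double bond, here `CC(=O)[C@]1(C)CCC=C[C@H]1F`, and in it the varied group and the acetyl group stand on neighbouring ring carbons.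

Where, then, does the change sit? Right on a reacting atom. The varied group is bonded to C3, one of the two carbons that take a new bond. The other new bond, C2-C5, lies at the opposite end of the diene, three bonds away from C3, and it joins two methylene ends. As drawn, the members fall into two groups. In the fluoro, chloro and bromo members a single halogen atom is bonded to C3. In the nitro member C3 is bonded to a nitrogen with a formal positive charge, and that nitrogen carries two oxygens, one of them with a formal negative charge.

How high is the barrier in each case? A word on the convention comes with that question: barriers are counted from the separated molecules; unless something else is named they are given in electronic energy, in the gas phase, at ωB97M-V/def2-TZVP//B3LYP-D3(BJ)/def2-SVP. The calculation gives a barrier for the fluoro member of 17.4 kcal/mol in electronic energy above the separated molecules at ωB97M-V/def2-TZVP//B3LYP-D3(BJ)/def2-SVP in the gas phase. Next to it stands a barrier for the nitro member of 16.4 kcal/mol in electronic energy above the separated molecules at ωB97M-V/def2-TZVP//B3LYP-D3(BJ)/def2-SVP in the gas phase. Turning to the two remaining halogens, the barrier in electronic energy above the separated molecules at ωB97M-V/def2-TZVP//B3LYP-D3(BJ)/def2-SVP in the gas phase for the chloro member, 17.4 kcal/mol, and that for the bromo member, 17.4 kcal/mol, are about the same. The series as a whole shows a range of 1.1 kcal/mol between the lowest and the highest value of the barrier in electronic energy above the separated molecules at ωB97M-V/def2-TZVP//B3LYP-D3(BJ)/def2-SVP in the gas phase in the series.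

Which other quantity changes from member to member? Take the energy of the whole reaction. In rising order of the reaction energy in electronic energy between the separate, relaxed molecules of the two sides at ωB97M-V/def2-TZVP//B3LYP-D3(BJ)/def2-SVP in the gas phase: the bromo member, -45.6 kcal/mol, and the nitro member, -45.1 kcal/mol, and the fluoro member, -44.7 kcal/mol, and the chloro member, -44.6 kcal/mol, about the same.

Now go to the transition state and to the new bond that involves the carbon with the varied group. How long is it there? In rising order of the length of C3-C8 at the transition state: the fluoro member, 2.54 Å; the nitro member, 2.61 Å, and the chloro member, 2.62 Å, and the bromo member, 2.63 Å, about the same.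

Lengths are one view of a forming bond, and bond orders are another: bond orders are Wiberg bond orders in the IAO basis, at B3LYP-D3(BJ)/def2-SVP. Where on the path do the four saddle points stand? The transition state is early in all four members.

Which of the two new bonds has come further? C2-C5 is further along than C3-C8 at the transition state of the fluoro member. In numbers, C2-C5 has made 45% of its change in bond order at the transition state of the fluoro member, while C3-C8 has made 22% of its change in bond order. For the one member with nitrogen on C3, at the transition state of the nitro member, C2-C5 is further along than C3-C8. Its values are these: C2-C5 has made 46% of its change in bond order at the transition state of the nitro member, and C3-C8 has made 20% of its change in bond order. Among the remaining halogens, at the transition state of the chloro member, C2-C5 is further along than C3-C8, and on average the two forming bonds stand at 35% of their change in bond order at the transition state of the chloro member. Likewise, at the transition state of the bromo member, C3-C8 is less advanced than C2-C5, and on average the two forming bonds stand at 35% of their change in bond order at the transition state of the bromo member.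

One last question remains: how evenly do the two new bonds change in each member? Here the calculation reports a synchronicity of 0.66 at the transition state of the fluoro member, next to a synchronicity of 0.61 at the transition state of the nitro member. The remaining two come out as a synchronicity of 0.62 at the transition state of the chloro member and a synchronicity of 0.62 at the transition state of the bromo member.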